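The forecaster saw the drawn structures, the bonds that change, the level of theory and the medium, and no number from the calculation. The reactant `C[C@@H:6]1[O:2][C:4](=O)[NH:5][CH2:8]1` is a five-membered ring in which O2 joins C6 to the carbonyl carbon C4, and N5 joins C4 to C8. C6 bears a methyl group, and C8 bears H8. On the product side stand `[H]/[N:5]=[CH:8]/[CH2:6]C` and `O=[C:4]=[O:2]`. Between the two drawings C6-O2 breaks and N5-C4 breaks. C8-H8 breaks and C6-H8 forms. C8-N5 rises to a double bond, and C4-O2 rises to a double bond. The reacting atoms form a ring of six at the transition state.

The forecaster reasoned that four bonds changing at once, with a hydrogen shift between adjacent carbons among them, should be costly. It reasoned that the bridged arrangement of the hydrogen would offer poor overlap. The forecaster thought that the nitrogen lone pair would have to expel the carbonyl group and build the new double bond at C8. The forecaster held that the methyl group on C6 could support positive character there, and, mistakenly, that delocalisation of the nitrogen into the carbonyl group would ease the cleavage at N5-C4, a bond that this delocalisation in fact strengthens. Even with both taken to be aids, a very high barrier was expected. The forecaster argued that the departing fragment would already be approaching linearity, so it expected C6-O2 to be strongly stretched. The hydrogen was expected near the middle of its transfer, with C8-H8 stretched accordingly. The forecaster concluded that advanced ring bonds and a partly transferred hydrogen should give a central transition state.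

The geometry comes first. The reactant has C6-O2 measuring 1.45 Å in the reactant as the data set optimised it and C8-H8 measuring 1.10 Å. The saddle point shows C6-H8 at 1.51 Å and C8-H8 at 1.25 Å and N5-C4 at 1.62 Å and C6-O2 at 2.44 Å at the transition state. For the electronic description, the charges are IAO charges and the bond orders are of Wiberg's kind, in the IAO basis, at B3LYP-D3(BJ)/def2-SVP on the data set's geometries. On how far the ring bonds have come: C6-O2 has made 83% of its change in bond order at the transition state, and N5-C4 has made 38% of its change in bond order. For the hydrogen, C8-H8 has made 41% of its change in bond order, and C6-H8 has made 34% of its change in bond order. Over the whole set, the four forming and breaking bonds have made 49% of their change in bond order on average. The calculation also gives a synchronicity of 0.77 at the transition state. At the oxygen the calculation gives O2 with a charge of -0.37 e in the reactant as the data set optimised it, set beside O2 with a charge of -0.55 e at the transition state.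

The energies need a convention: what follows is enthalpy at B97-D3/def2-mSVP in the gas phase wherever nothing else is named, with each barrier counted from the reactant as the data set optimised it. The energies at B97-D3/def2-mSVP are those of the data set of Grambow, Pattanaik and Green; the set checked that the motion of the imaginary mode fits the bonds that change and reports no path followed down from the saddle point; bond orders, charges and any energy named at B3LYP-D3(BJ)/def2-SVP are ours, on the data set's geometries. The calculation gives a barrier of 61.2 kcal/mol in enthalpy at B97-D3/def2-mSVP in the gas phase (above the reactant as the data set optimised it). Between the two sides it gives a reaction energy of -2.1 kcal/mol in enthalpy at B97-D3/def2-mSVP in the gas phase (between the two sides as the data set optimised them). For the back reaction it gives a 63.3 kcal/mol reverse barrier in enthalpy at B97-D3/def2-mSVP in the gas phase (above the products as the data set optimised them together, as one complex).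

The verdicts are taken item by item. On the height: the blind forecast of 70.0 kcal/mol for the barrier in enthalpy at B97-D3/def2-mSVP in the gas phase (above the reactant as the data set optimised it) came out 8.8 kcal/mol too high. On the ring bond to oxygen: the blind forecast of 2.10 Å for C6-O2 at the transition state came out 0.34 Å too short. On the breaking bond to hydrogen: the forecast of 1.35 Å for C8-H8 came out 0.10 Å too long, which counts as a hit. On the position of the saddle point: the blind forecast that the transition state would be central holds: this is a central transition state.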